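`C[C:3]#[N+:5][C-:7](C)[C:6](C)=[O:8]>>C[c:3]1[n:5][c:7](C)[c:6](C)[o:8]1`

`C[Si](C)(C)C[C-:7]([N+:5]#[C:3]C)[C:6](C)=[O:8]>>C[Si](C)(C)C[c:7]1[n:5][c:3](C)[o:8][c:6]1C`

As drawn, from left to right, either reaction is a ring closure of a C-acyl nitrile ylide to an oxazole.

The single change sits on C7: the methyl member has a methyl group there, and the (trimethylsilyl)methyl member has a methylene group carrying a silicon with three methyl groups. Everything else in the two drawings is identical. Each reactant is a neutral molecule with two separated formal charges. C3 carries a methyl group and is triple-bonded to N5, which holds the plus charge. N5 is bonded to C7, which holds the minus charge. C7 is bonded to C6, the carbonyl carbon of an acetyl group, and the carbonyl oxygen is O8.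

Both reactions make the same bond changes. C3-O8 forms, the one new bond, and nothing breaks. C6-O8 drops to a single bond, C7-C6 rises to a double bond, and C3-N5 drops to a double bond.

Position of the varied group: C7 is neither C3 nor O8, and it is bonded to neither of them. N5 and C6 stand in between, so the group is further off from the new bond.

Each product is an oxazole, a neutral five-membered ring of one oxygen, one nitrogen and three carbons. Going round, the ring reads O8, C3, N5, C7, C6. C3 and C6 carry methyl groups, and C7 keeps its group from the reactant.

Both members' barriers are counted from the reactant at its lowest located minimum; all barriers here come from one level, B3LYP-D3(BJ)/def2-SVP, in the gas phase; both kinds of energy rest on the geometries computed at B3LYP-D3(BJ)/def2-SVP, and the harmonic frequencies are computed there too; which barrier is the lower is said only for gaps over 1.0 kcal/mol; the free energies are for 298.15 K, each molecule taken as an ideal gas at 1 atm.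

In electronic energy, the methyl member has a barrier of 2.1 kcal/mol and the (trimethylsilyl)methyl member one of 5.2 kcal/mol: the methyl member has the lower barrier, by 3.1 kcal/mol.

The methyl member comes to a barrier of 2.7 kcal/mol in free energy, the (trimethylsilyl)methyl member to one of 5.9 kcal/mol, a gap of 3.2 kcal/mol with the methyl member as the lower.

From electronic energy to free energy the methyl member's barrier moves by +0.6 kcal/mol and the (trimethylsilyl)methyl member's by +0.7 kcal/mol; the gap, the (trimethylsilyl)methyl member's barrier less the methyl member's, goes from +3.1 kcal/mol to +3.2 kcal/mol: a move of 0.1 kcal/mol.

Among 39 counted pairs that 40 reactions of the class form, the median size of a barrier's move is 0.8 kcal/mol, that of a gap's move 0.4 kcal/mol; 0.9 kcal/mol or less is the move of eight gaps in ten; where the gap is called in electronic energy, in 22 pairs, the order holds in free energy in 16, turns in none and is too close to call in 6; this pair is among those counted.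

If a further pair of this class is in question, the gap in electronic energy stands for the gap in free energy, give or take 0.9 kcal/mol in eight cases of ten; against a gap's 0.4 kcal/mol, a barrier's own median move is 0.8 kcal/mol: twice as much or more; how true the harmonic treatment is lies outside these numbers.

With 0.1 kcal/mol, the move of this pair's gap lies within the allowance of 0.9 kcal/mol; the order of the two holds, with the methyl member the lower in electronic energy as in free energy.

How often such an estimate holds was counted on some computed cases of the class; for further cases it may hold less often.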